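A: The bonds to be made and broken are those of `C[SiH:5](C)[O:8]/[CH:9]=[CH:1]\[C:4](c1ncco1)=[O:6]>>C[SiH:5](C)[O:6]/[C:4](c1ncco1)=[CH:1]\[CH:9]=[O:8]`: O6-Si5 forms and O8-Si5 breaks.

B: So one silicon-oxygen bond is traded for another. What does Si5 carry along?

A: Two methyl groups and a hydrogen, and those stay on silicon on both sides of the arrow.

B: Where does it start and where does it land?

A: It starts on O8, the oxygen on C9, and lands on O6, the carbonyl oxygen of the ketone at C4. Between the two oxygens lies a chain of three carbons, C9, C1 and C4, with a double bond drawn between C9 and C1.

B: How is that double bond drawn?

A: Cis: O8 and C4 stand on the same side of it.

B: And the chain cannot stay as it is once silicon has changed oxygens.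

A: Right. O8 ends up as the carbonyl oxygen of an aldehyde, so C9-O8 rises to a double bond and C1-C9 drops to a single bond. O6 ends up as a single-bonded oxygen between Si5 and C4, so O6-C4 drops to a single bond and C4-C1 rises to a double bond.

B: That makes six bonds in all. Does the oxazole ring take part?

A: None of the six lies in it. The five-membered ring stays on C4 throughout, joined through the carbon that stands between its nitrogen and its oxygen.

B: And the product?

A: It has the same layout as the reactant, read from the other end: silicon on an oxygen, then a carbon-carbon double bond, then a carbonyl group. Here the double bond is drawn cis too, with O6 and C9 on the same side, and the carbonyl carbon C9 bears a hydrogen.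

B: How high is the barrier for this transfer of Si5?

A: Each number in a solvent rests on single points at the gas-phase geometries, in electronic energy at B3LYP-D3(BJ)/def2-SVP, and is set against the gas phase; the barrier is counted from the minimum at the reactant end of the path; up to 0.5 kcal/mol counts as about the same. In the calculation the transfer of Si5 from O8 to O6 has a barrier of 8.9 kcal/mol in the gas phase.

B: The conductor-like model lowers the barrier by 0.4 kcal/mol in acetonitrile and lowers it by 0.3 kcal/mol in toluene: both count as about the same as in the gas phase.

A: SMD lowers the barrier by 0.7 kcal/mol in acetonitrile and lowers it by 0.2 kcal/mol in toluene: the second counts as about the same as in the gas phase.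

B: For each solvent the two continuum models, the conductor-like one and SMD, give barriers within 0.5 kcal/mol of each other.

A: By charge is meant the IAO charge.

B: The labelled atoms are the silicon Si5, the oxygens O6 and O8, and the carbons C1, C4 and C9, and at them O6-Si5 forms, O8-Si5 breaks, C4-C1 rises to a double bond, C9-O8 rises to a double bond, O6-C4 drops to a single bond and C1-C9 drops to a single bond.

A: At the transition state the labelled atoms bear about as much charge, signs aside, as at the reactant end of the path.

B: Take 100 steps computed alike whose labelled atoms bear about as much charge, signs aside, at the transition state: acetonitrile in the conductor-like model lowers the barrier in 48 of them, leaves it about the same in 35 and raises it in 17; this step is among the 35 with about the same barrier; in SMD acetonitrile lowers this step's barrier.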